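For the step below, what barrier and what reaction energy does each of four levels of theory give, and by how much do the barriers differ from level to level?

In `CC(=O)/[CH:2]=[N+:1](\C)[CH2-:9].CO[CH:7]=[CH2:8]>>CO[C@@H:7]1[C@H:2](C(C)=O)[N:1](C)[CH2:9][CH2:8]1`, C2 carries an acetyl group and is doubly bonded to N1, which carries a methyl group and the formal positive charge. N1 is also bonded to the methylene end C9, which bears the formal negative charge. In the second molecule, C7 carries a methoxy group and C8 is a bare methylene end. On the right, C2-C7 is a new bond and C9-C8 is a new bond, so a ring of five atoms closes through C2, N1, C9, C8 and C7, and C2-N1 and C7-C8 each drop to a single bond. In the product, C7 still carries the methoxy group and C2 the acetyl group, while N1 carries its methyl group and no formal charge.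

As drawn, from left to right, this step is a 1,3-dipolar cycloaddition of an azomethine ylide to an alkene.

The saddle point, which is endo and has the acetyl carbonyl group s-cis to the C2-N1 double bond, and the minima on both sides were optimised at B3LYP-D3(BJ)/def2-SVP. Every other level here is a single point on those geometries. Two questions are open. How high does each level put the barrier, and what does each give for the reaction energy?

Energies are given in electronic energy at B3LYP-D3(BJ)/def2-SVP in the gas phase, unless something else is named, and a barrier is counted from the separated molecules. The calculation gives a barrier of 2.4 kcal/mol in electronic energy above the separated molecules at B3LYP-D3(BJ)/def2-SVP in the gas phase. Taking the functionals in turn, the next entry is a barrier of 11.0 kcal/mol in electronic energy above the separated molecules at B3LYP/def2-SVP//B3LYP-D3(BJ)/def2-SVP in the gas phase. Then comes a barrier of 1.1 kcal/mol in electronic energy above the separated molecules at PBE0-D3(BJ)/def2-SVP//B3LYP-D3(BJ)/def2-SVP in the gas phase. The same saddle point also has a barrier of 7.3 kcal/mol in electronic energy above the complex of the two partners at PBE0-D3(BJ)/def2-SVP//B3LYP-D3(BJ)/def2-SVP in the gas phase. The depth of the complex is no sharp number here: in a double-zeta basis close partners borrow each other's basis functions, and that lowers both the complex and the transition state by a few kcal/mol against the separated molecules. One further basis set remains in the series. With it, the calculation arrives at a barrier of 4.1 kcal/mol in electronic energy above the separated molecules at PBE0-D3(BJ)/def2-TZVP//B3LYP-D3(BJ)/def2-SVP in the gas phase.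

Now the reaction energies, in the same order of levels. The drawn step starts with a -50.8 kcal/mol reaction energy in electronic energy between the separate, relaxed molecules of the two sides at B3LYP-D3(BJ)/def2-SVP in the gas phase. Next stands a -43.0 kcal/mol reaction energy in electronic energy between the separate, relaxed molecules of the two sides at B3LYP/def2-SVP//B3LYP-D3(BJ)/def2-SVP in the gas phase. The third entry is a -60.2 kcal/mol reaction energy in electronic energy between the separate, relaxed molecules of the two sides at PBE0-D3(BJ)/def2-SVP//B3LYP-D3(BJ)/def2-SVP in the gas phase. The series closes with a -54.2 kcal/mol reaction energy in electronic energy between the separate, relaxed molecules of the two sides at PBE0-D3(BJ)/def2-TZVP//B3LYP-D3(BJ)/def2-SVP in the gas phase.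

How far does each single point lie from the barrier at the level of the geometry? For the first of them, in electronic energy in the gas phase, the change from B3LYP-D3(BJ)/def2-SVP to B3LYP/def2-SVP//B3LYP-D3(BJ)/def2-SVP raises the barrier, counted from the separated molecules, by 8.7 kcal/mol. For the second, in electronic energy in the gas phase, the change from B3LYP-D3(BJ)/def2-SVP to PBE0-D3(BJ)/def2-SVP//B3LYP-D3(BJ)/def2-SVP lowers the barrier, counted from the separated molecules, by 1.2 kcal/mol. For the third, in electronic energy in the gas phase, the change from B3LYP-D3(BJ)/def2-SVP to PBE0-D3(BJ)/def2-TZVP//B3LYP-D3(BJ)/def2-SVP raises the barrier, counted from the separated molecules, by 1.7 kcal/mol.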